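The bonds to make and to give up can be read straight off the drawing: `[cH:4]1[cH:3][n:5][n:6][cH:9][n:10]1.C=CC(=O)[CH:2]=[CH2:7]>>C=CC(=O)[C@@H:2]1[C@@H:3]2[CH:4]=[N:10][C@@H:9]([N:6]=[N:5]2)[CH2:7]1`. Two bonds form, C3-C2 and C9-C7, and no bond breaks outright. All the other changes are changes of bond order inside the two reactants.

Take the reactants one at a time. On one side stands the triazine `[cH:4]1[cH:3][n:5][n:6][cH:9][n:10]1`, a six-membered ring whose atoms run C3, C4, N10, C9, N6, N5 and back to C3. On the other stands divinyl ketone `C=CC(=O)[CH:2]=[CH2:7]`, with two vinyl groups on one carbonyl. One of these vinyl groups reacts, the one made of C2 and C7. C2 is the carbon bonded to the carbonyl, and C7 is the methylene end.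

The triazine takes this pair at C3 and C9, two ring carbons with two ring atoms between them on either path: C4 and N10 one way, N5 and N6 the other. C3-C2 closes on the carbon flanked by C4 and N5, and C9-C7 closes on the carbon flanked by N6 and N10. C3 and C9 end up with four single bonds each, so neither can carry a ring double bond. That leaves room for two double bonds in the old ring. N5-N6 rises to a double bond, and C4-N10 rises to a double bond. C3-N5, N6-C9, C4-C3 and C9-N10 each drop to a single bond. On the ketone side, C2-C7 drops to a single bond, while the carbonyl and the second vinyl group stay as drawn.

The product `C=CC(=O)[C@H:2]1[CH2:7][C@H:9]2[N:10]=[CH:4][C@@H:3]1[N:5]=[N:6]2` is a bridged bicycle. C3 and C9 are its bridgeheads, and three two-atom bridges join them: C2 and C7, C4 and N10, N5 and N6. In the transition state of this step, the carbonyl group is s-cis to the reacting C2-C7 double bond. How high is the barrier to reach it?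

No structure was relaxed in a solvent: each number there rests on single points at the gas-phase geometries and is set against the gas phase; energies are electronic, at B3LYP-D3(BJ)/def2-SVP, the barrier counted from the complex of the two partners; 0.5 kcal/mol or less counts as about the same. The calculation gives this cycloaddition a barrier of 20.4 kcal/mol in the gas phase. In acetonitrile the conductor-like model lowers the barrier by 1.3 kcal/mol and SMD lowers it by 0.7 kcal/mol. In toluene the conductor-like model lowers the barrier by 0.7 kcal/mol and SMD raises it by 0.6 kcal/mol. Of the two solvents in the conductor-like model, acetonitrile gives the lower barrier, by 0.6 kcal/mol. The charges are IAO charges. The labelled atoms are C2 and C7 of the reacting vinyl group and C3, C4, N5, N6, C9 and N10 of the triazine ring; at them C3-C2 and C9-C7 form, C3-N5, N6-C9, C4-C3, C9-N10 and C2-C7 each drop to a single bond, and N5-N6 and C4-N10 each rise to a double bond. Signs aside, the labelled atoms bear about as much charge at the transition state as at the reactant end of the path. In every 100 steps computed alike whose labelled atoms bear about as much charge, signs aside, at the transition state, acetonitrile in the conductor-like model lowers the barrier in 54, raises it in 13 and leaves it about the same in 33: this step belongs to the 54 with the lower barrier; in SMD acetonitrile lowers this step's barrier.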